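Across `CCC=[C:3]=[O:1].O=[C:5]=[CH:7]C(F)(F)F>>CC/C=[C:3]1/[O:1][C:5](=O)[C@H:7]1C(F)(F)F` two bonds have to be made, C7-C3 and C5-O1, and none is broken outright. C7-C5 drops to a single bond, and C3-O1 drops to a single bond.

Where do these four atoms start? Both reactants are ketenes, and in each of them a central carbon carries one double bond to oxygen and one double bond to carbon. In the ketene with the ethyl group, C3 is the central carbon and O1 is its oxygen. The second double bond of C3 runs to the carbon that carries the ethyl group. In the ketene with the trifluoromethyl group, C5 is the central carbon and C7 is the terminal carbon, which carries one hydrogen and the trifluoromethyl group. The oxygen on C5 bears no label. Neither reactant carries a formal charge, and the product carries none either.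

What does each atom hold in the product? O1 began as a terminal atom and now stands between C3 and C5, with a single bond to each. C3 keeps its double bond to the carbon with the ethyl group, and it now has O1 and C7 as its other two neighbours. C5 keeps its double bond to the unlabelled oxygen, and it now has O1 and C7 as its other two neighbours. C7 holds four different groups: the hydrogen, the trifluoromethyl group, C3 and C5. The drawing gives it a defined configuration.

What ring results? The product `CC/C=[C:3]1/[O:1][C:5](=O)[C@H:7]1C(F)(F)F` holds a four-membered ring, a cyclic ester. Going round it, one meets C3, O1, C5, C7 and then C3 again. Two of these ring atoms come from each ketene.

How high is the saddle point between the complex of the two ketenes and this ring?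

Energies are electronic, at B3LYP-D3(BJ)/def2-SVP; the barrier is counted from the complex of the two partners; each number in a solvent rests on single points at the gas-phase geometries and is set against the gas phase; 0.5 kcal/mol or less counts as about the same. The calculation finds a barrier of 32.0 kcal/mol in the gas phase. The trifluoromethyl group stays on C7 across the step, and the ethyl group stays on its own carbon.

With the conductor-like model, acetonitrile lowers the barrier by 6.2 kcal/mol; toluene lowers it by 3.2 kcal/mol. With SMD, acetonitrile lowers the barrier by 6.1 kcal/mol; toluene lowers it by 2.2 kcal/mol. The two continuum models part most for toluene: SMD gives a barrier 1.0 kcal/mol higher than the conductor-like model.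

Charges are IAO charges. The labelled atoms are, as drawn, O1 and C3 of the ketene with the ethyl group and C5 and C7 of the ketene with the trifluoromethyl group; C7-C3 and C5-O1 are the new bonds, C7-C5 drops to a single bond, and C3-O1 drops to a single bond. At the transition state the labelled atoms bear about as much charge, signs aside, as at the reactant end of the path. Take 100 steps computed alike whose labelled atoms bear about as much charge, signs aside, at the transition state: acetonitrile in the conductor-like model lowers the barrier in 51 of them, leaves it about the same in 33 and raises it in 16; this step is among the 51 with the lower barrier; in SMD acetonitrile lowers this step's barrier.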